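`CC(=O)[C:9]#[N+:3][S-:8].C1C[C:7](=[O:6])C1`

An acetyl group sits directly on C9, the carbon end of the chain C9, N3, S8 in `CC(=O)[C:9]#[N+:3][S-:8]`; C9 is triply bonded to N3, which carries a formal positive charge, and the terminal atom S8 carries a formal negative charge. The partner, `C1C[C:7](=[O:6])C1`, is cyclobutanone: its carbonyl carbon C7 is a member of a four-membered ring, with a methylene group on either side, and O6 is its carbonyl oxygen. The product side holds a single molecule, `CC(=O)[C:9]1=[N:3][S:8][O:6][C:7]12CCC2`.

The step drawn here, read from left to right, is a 1,3-dipolar cycloaddition of a nitrile sulfide to a carbonyl group. This way round is one of two ways in which these two partners could add; calculation alone does not settle which way such partners take in an experiment.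

Two bonds are new on the product side: C9-C7 forms between the carbon bearing the acetyl group and the ring carbonyl carbon, and S8-O6 forms between the terminal sulfur and the carbonyl oxygen. No bond is drawn as broken outright. C9-N3 drops to a double bond, and C7-O6 drops to a single bond. The carbonyl group of the ring ketone is gone from the product, and O6 now holds two single bonds, to C7 and to S8. The new ring has five members, running C9, N3, S8, O6, C7. The formal charges on N3 and S8 are absent from the product. C7 is the spiro atom, shared by this new ring and the four-membered ring.

The level is B3LYP-D3(BJ)/def2-SVP in the gas phase, for geometries and harmonic frequencies too; throughout this class two molecules become one; the two reaction energies told here are taken between the separate, relaxed molecules of the two sides, as the product side's energy less the reactant side's. For this step the calculation gives a reaction energy of -19.1 kcal/mol in electronic energy and of -15.3 kcal/mol with zero-point energy: its correction is +3.8 kcal/mol. Every vibration keeps some energy even at absolute zero, its zero-point energy; where two molecules join, part of their translation and rotation turns into new vibrations, which add to the product side's zero-point energy. Class aside, over 22,029 computed steps in which two molecules become one, none larger than 28 non-hydrogen atoms, the middle one of the corrections is +4.5 kcal/mol; four in five stay between +3.4 kcal/mol and +5.6 kcal/mol; where no class is known, add 4.5 kcal/mol to the electronic reaction energy and keep a margin of 1.1 kcal/mol. That count is mostly of cycloadditions, though, and a whole class of any kind can lie outside its margin. Among 63 counted steps of this class the median correction is +3.7 kcal/mol; +3.1 kcal/mol to +4.6 kcal/mol holds four in five; this step's own correction lies inside that range. To estimate the reaction energy with zero-point energy of a further step of this class, add 3.7 kcal/mol to its electronic reaction energy and allow 0.9 kcal/mol, as far as that range reaches from the median; a margin here is on the correction alone, not on the reaction energy's own accuracy. For this step the count of molecules alone leads to -14.6 kcal/mol, the calculation to -15.3 kcal/mol: a gap of 0.7 kcal/mol, inside the count's margin of 1.1 kcal/mol. The class's rule yields -19.1 kcal/mol plus 3.7 kcal/mol, that is -15.4 kcal/mol, and leaves 0.1 kcal/mol to the computed -15.3 kcal/mol: inside the class's margin of 0.9 kcal/mol; here the class's rule comes nearer. For steps of this kind the more reliable ωB97M-V/def2-TZVP puts the electronic reaction energy about 10 kcal/mol lower than B3LYP-D3(BJ)/def2-SVP does, which would make it about -29 kcal/mol for this step.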